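`[H]/[N:4]=[C:6](\O)O[CH:8](C)[CH2:7][CH3:1]`

Let us put the bonds on the board. C8-C6 forms and N4-H1 forms; C8-C7 breaks and C1-H1 breaks. That is the whole ledger of bonds made and lost, and we can read the remainder off the drawing of `[H]/[N:4]=[C:6](\O)O[CH:8](C)[CH2:7][CH3:1]`.

C8 carries a methyl group, the oxygen that links it to C6, and the ethyl arm, C7 and then C1. H1 sits on C1, at the end of that arm. N4 is doubly bonded to C6, and C6 also holds a hydroxyl group. When H1 passes to N4 and C7 lets go of C8, the arm leaves as ethene, `[CH2:1]=[CH2:7]`, in which C7-C1 rises to a double bond. C6-N4 drops to a single bond, and N4 ends as an amino group. C8 now bonds to C6, and the oxygen already bridges these two carbons, so a three-membered ring closes in `C[CH:8]1O[C:6]1([NH2:4])O`. At the saddle point the reacting atoms N4, C6, C8, C7, C1 and H1 form a ring of six atoms.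

What do we want to know? How high is the climb to that saddle point? And how does the number depend on the level at which we ask, once the structures are fixed?

Before any energy goes on the board, our convention: barriers are counted from the minimum at the reactant end of the path; unless something else is named they are given in electronic energy, in the gas phase, at B3LYP-D3(BJ)/def2-SVP.

All stationary points were optimised once, and the other levels are single points on them. For the height of the step, keeping the structures of the saddle point and of the minima on both sides as B3LYP-D3(BJ)/def2-SVP gave them, the barrier in electronic energy above the minimum at the reactant end of the path in the gas phase is 95.5 kcal/mol at B3LYP-D3(BJ)/def2-SVP, 96.8 kcal/mol at B3LYP/def2-SVP and 99.3 kcal/mol at ωB97M-V/def2-TZVP.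

Next, the reaction energies. With the geometry's own level we write down a reaction energy of 44.8 kcal/mol in electronic energy between the minima at the two ends of the path at B3LYP-D3(BJ)/def2-SVP in the gas phase. Beside it goes a reaction energy of 43.1 kcal/mol in electronic energy between the minima at the two ends of the path at B3LYP/def2-SVP//B3LYP-D3(BJ)/def2-SVP in the gas phase. The third entry is a reaction energy of 40.6 kcal/mol in electronic energy between the minima at the two ends of the path at ωB97M-V/def2-TZVP//B3LYP-D3(BJ)/def2-SVP in the gas phase.

Now the shifts in the barrier, in the same order of levels. In electronic energy in the gas phase, the change from B3LYP-D3(BJ)/def2-SVP to B3LYP/def2-SVP//B3LYP-D3(BJ)/def2-SVP raises the barrier, counted from the minimum at the reactant end of the path, by 1.3 kcal/mol. In electronic energy in the gas phase, the change from B3LYP-D3(BJ)/def2-SVP to ωB97M-V/def2-TZVP//B3LYP-D3(BJ)/def2-SVP raises the barrier, counted from the minimum at the reactant end of the path, by 3.8 kcal/mol.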